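Study notes on one step, as drawn: `C(C#N)CSC1=N[C:1](=[CH:7][C@H:8](c2cc3c(nc2Cl)ccc(c3)Cl)N1)c1cc(ccc1)O.c1ccc2c(C([N:2](C2=O)[O:9])=O)c1>>c1(Cl)c(cc2cc(Cl)ccc2n1)[C:8]1NC(SCCC#N)=N[C:1](=[CH:7]1)c1cccc(O)c1.c12C(=O)[N:2]([OH:9])C(c1cccc2)=O`.

The forecaster judged C8 to be unusually activated. This is a hydrogen atom transfer to the phthalimide N-oxyl radical. The forecaster was shown the drawings, the bonds that change, the method and the questions, but no number. It reasoned that a tertiary carbon next to the ring amine nitrogen would be stabilised as a radical by that nitrogen's lone pair. The spin should also spread onto C1 through the C1-C7 double bond, and the imine-like unit should carry it further. The forecaster expected the chloroquinoline ring on C8 to offer further delocalisation. It concluded that the C8-H8 bond should be very weak, well below an ordinary benzylic position.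

It thought the new oxygen-hydrogen bond would be comparatively strong because the imide carbonyls should destabilise the oxyl radical. The forecaster inferred that the step should release energy. The forecaster pictured an electrophilic oxyl radical meeting an electron-rich carbon bearing the amine. Charge transfer should then lower the saddle point.

Against this, H8 would be harder to reach beside the quinoline with its ortho chlorine. The ring would have to flatten as the radical developed. The forecaster assumed that contacts between the two partners would be partly given up on approach, and that this would raise the barrier. It concluded that a single value for the barrier should balance these factors.

The forecaster argued that the energy released should make the transition state early. It expected C8-H8 to be stretched only moderately and H8-O9 to stay somewhat longer than C8-H8.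

On to the calculation. A neural network potential named OrbMol v2 provided geometries and energies. The potential approximates ωB97M-V with def2-TZVPD. Each electronic energy carries a correction from a small network trained on like steps at the potential's target DFT level. Gas-phase electronic energy is meant, counted from the partners' complex.

For this step the calculation returns a barrier of 12.4 kcal/mol. The blind guess of 7.0 kcal/mol for the barrier was 5.4 kcal/mol too low. Next comes a -13.5 kcal/mol reaction energy, between the minima at either end, where the products remain together as one complex. The start is one located arrangement of the partners, in one conformer, which need not be the lowest.

Now the geometry. The ring shows C7-C8 measuring 1.50 Å in the path's first minimum, a C7-C8 distance of 1.45 Å in the transition structure and a C7-C8 distance of 1.36 Å at the product end. The neighbouring ring bond shows a C1-C7 distance of 1.34 Å at the start of the path, a C1-C7 distance of 1.36 Å at the saddle point and a C1-C7 distance of 1.41 Å at the product end of the path. The oxyl fragment has N2-O9 at 1.25 Å in the path's first minimum, an N2-O9 distance of 1.31 Å at the saddle point and an N2-O9 distance of 1.37 Å at the path's end.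

Now the hydrogen itself. On the carbon side the substrate has a C8-H8 separation of 1.10 Å at the path's start, and the saddle point has C8-H8 at 1.22 Å in the transition structure. The forecast of 1.25 Å for C8-H8 ended up 0.03 Å too long. On the oxygen side the product has H8-O9 at 0.97 Å at the product end of the path, and the saddle point has an H8-O9 length of 1.42 Å at the transition state. The forecast of 1.30 Å for H8-O9 ended up 0.12 Å too short. Zero-point energy is left out of the electronic energies, and a hydrogen moves in this step. The saddle point lies below the separated partners.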